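Bonds to make and break in `[CH2:2]=[N+:9]=[N-:8].CN(C)[CH:4]=[CH2:1]>>CN(C)[C@H:4]1[N:8]=[N:9][CH2:2][CH2:1]1`: C2-C1 forms, N8-C4 forms, C2-N9 drops to a single bond, C1-C4 drops to a single bond, and nothing breaks outright. N9-N8 is drawn as a double bond on both sides of the arrow.

Go through the atoms one at a time. The partner on the left is diazomethane: C2 is its carbon, with two hydrogens, N9 is the central nitrogen with a formal plus charge, and N8 is the terminal nitrogen with a formal minus charge. The partner on the right has a carbon-carbon double bond between C1, a methylene end, and C4, which bears one hydrogen and the dimethylamino group. So the pairing is diazo carbon C2 to methylene end C1, and terminal nitrogen N8 to the amino-bearing carbon C4.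

Bookkeeping at each atom: C2 swaps its double bond to N9 for two single bonds, one to N9 and one to C1. C1 swaps its double bond to C4 for single bonds to C4 and C2. N8 keeps its double bond to N9 and takes on a single bond to C4. N9 ends with a double bond to N8 and a single bond to C2, and neither nitrogen has a formal charge in the product. C4 ends with four different neighbours: hydrogen, the amino nitrogen, N8 and C1. No hydrogen moves, and the dimethylamino nitrogen makes no new bond.

Walk round the product ring: C4, N8, N9, C2, C1, back to C4, which is five atoms with one nitrogen-nitrogen double bond. Two molecules go in and one comes out, and both C2-C1 and N8-C4 form in the same step. At the saddle point the reacting atoms form a ring of five atoms. How high is that saddle point?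

Each number in a solvent rests on single points at the gas-phase geometries, in electronic energy at B3LYP-D3(BJ)/def2-SVP, and is set against the gas phase; the barrier is counted from the complex of the two partners; up to 0.5 kcal/mol counts as about the same. For this step the calculation finds a barrier of 21.3 kcal/mol in the gas phase. Acetonitrile lowers the barrier by 0.4 kcal/mol in the conductor-like model and lowers it by 1.1 kcal/mol in SMD: the first counts as about the same as in the gas phase. Toluene lowers the barrier by 0.1 kcal/mol in the conductor-like model and lowers it by 0.7 kcal/mol in SMD: the first counts as about the same as in the gas phase. In the conductor-like model the barrier comes out about the same in acetonitrile and in toluene: 0.3 kcal/mol apart. By charge is meant the IAO charge. The labelled atoms are C1 and C4 of the carbon-carbon double bond, the diazo carbon C2, and the nitrogens N8 and N9; at them C2-C1 forms, N8-C4 forms, C2-N9 drops to a single bond and C1-C4 drops to a single bond. Signs aside, the labelled atoms bear 0.34 e less charge at the transition state than at the reactant end of the path. In every 100 steps computed alike whose labelled atoms bear over 0.10 e less charge, signs aside, at the transition state, acetonitrile in the conductor-like model lowers the barrier in 31, raises it in 33 and leaves it about the same in 36: this step belongs to the 36 with about the same barrier; in SMD acetonitrile lowers this step's barrier.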